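Start with what hangs on the reacting ends, as drawn: `Br[C:6]#[N+:5][O-:4]` carries a bromine on C6, and `C/[CH:3]=[N:9]/c1ccccc1` carries a methyl group and a hydrogen on C3 and a phenyl group on N9. The whole reaction reads `Br[C:6]#[N+:5][O-:4].C/[CH:3]=[N:9]/c1ccccc1>>C[C@@H:3]1[O:4][N:5]=[C:6](Br)[N:9]1c1ccccc1`. As drawn, from left to right, this step is a 1,3-dipolar cycloaddition of a nitrile oxide to an imine.

The nitrile oxide is a chain of four heavy atoms: bromine, C6, N5, O4. C6 is triply bonded to N5, N5 carries the formal positive charge, and O4, joined to N5 by a single bond, carries the formal negative charge. Bromine is the one substituent on this molecule, and it has no hydrogen at all. The imine has a double bond between C3 and N9. Its carbon end, C3, is the one with the methyl group and the hydrogen. Its nitrogen end, N9, is bonded straight to the phenyl ring, and no atom of that ring carries a label.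

The two partners join crosswise: the oxygen end of one goes to the carbon end of the other, and the carbon end of one goes to the nitrogen end of the other. So two bonds form, C6-N9 and O4-C3. N9-C3 drops to a single bond, and C6-N5, triple in the reactant, is drawn as a double bond in the product.

The product, `C[C@@H:3]1[O:4][N:5]=[C:6](Br)[N:9]1c1ccccc1`, is a neutral ring of five atoms with the formal charges gone. C3 is now a stereocentre bearing methyl, hydrogen, O4 and N9, and C6 keeps its bromine.

Barriers from the separated molecules, in electronic energy, in the gas phase, on geometries optimised at B3LYP-D3(BJ)/def2-SVP. This step's barrier reads 2.9 kcal/mol at B3LYP-D3(BJ)/def2-SVP and 5.4 kcal/mol at B3LYP-D3(BJ)/def2-TZVP, a move by +2.5 kcal/mol. The class's own record, 66 steps computed alike: a median move of +3.1 kcal/mol, eight of ten from +2.1 kcal/mol to +4.2 kcal/mol: this step lies inside that span. The barrier at B3LYP-D3(BJ)/def2-SVP with the class's median added came within 1.1 kcal/mol of the barrier at B3LYP-D3(BJ)/def2-TZVP in eight of ten or more of these steps: allow for as much on a next step of the class. For this step too the sum came within the allowance: 6.0 kcal/mol, 0.6 kcal/mol from its barrier at B3LYP-D3(BJ)/def2-TZVP; without the median added the miss is 2.5 kcal/mol; this step is one of the 66 steps counted.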